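The bonds to be made and broken can be read off the reaction `[CH:6]#[N+:2][S-:5].C=CC(=O)[CH:8]=[CH2:1]>>C=CC(=O)[C@H:8]1[CH:6]=[N:2][S:5][CH2:1]1`: C6-C8 and S5-C1 are the two new bonds, C6-N2 goes from a triple to a double bond, C8-C1 drops to a single bond, and no bond is lost outright. As drawn, from left to right, this step is a 1,3-dipolar cycloaddition of a nitrile sulfide to an alkene. The nitrile sulfide `[CH:6]#[N+:2][S-:5]` is a chain of three heavy atoms, C6, N2 and S5. C6 carries one hydrogen and no other substituent, N2 carries the formal positive charge, and S5 carries the formal negative charge and is bonded to N2 alone. The alkene partner `C=CC(=O)[CH:8]=[CH2:1]` is divinyl ketone, a carbonyl carbon bearing two vinyl groups, and the labels mark the vinyl group that reacts. In that vinyl group C1 is a methylene end with two hydrogens and no substituent, while C8 carries one hydrogen and is bonded directly to the carbonyl carbon. The carbonyl group is the one substituent on the reacting atoms of the alkene, and the second vinyl group stands beyond it. The new bonds pair the ends in this way: C6, the hydrogen-bearing carbon of the nitrile sulfide, joins C8, the carbon bearing the carbonyl group, and S5 joins the methylene end C1. Counted over the changing bonds, C6 stands in C6-C8 and C6-N2, C8 in C6-C8 and C8-C1, C1 in S5-C1 and C8-C1, N2 in C6-N2 alone and S5 in S5-C1 alone. The product `C=CC(=O)[C@H:8]1[CH:6]=[N:2][S:5][CH2:1]1` is a five-membered ring of three carbons, one nitrogen and one sulfur, with the nitrogen and the sulfur adjacent. Round the ring the atoms run C8, C6, N2, S5, C1, and C1 closes back onto C8. N2 and S5 stay joined and bear no formal charge in the product, and C6 keeps its hydrogen and is doubly bonded to N2. C8 is a stereocentre in the product, bearing a hydrogen, the ring atoms C6 and C1, and the carbonyl group, whose second vinyl group is drawn unchanged. In the transition state of the step the carbonyl group is s-cis to the reacting double bond, C8-C1. Energies are electronic, at B3LYP-D3(BJ)/def2-SVP in the gas phase, counted from the complex of the two partners; how far a bond has come means the share made of its change in Wiberg bond order between the path's two ends. The step has a barrier of 6.6 kcal/mol and a reaction energy of -38.7 kcal/mol. The saddle point in numbers: C6-C8 2.34 Å (bond order 0.23) and S5-C1 2.62 Å (bond order 0.31). 27%: so far, on the mean, the two forming bonds have come at the saddle point; over 410 steps of the class, computed alike, the median is 27%, and the middle eight tenths run from 22% to 32%: this step lies inside that span. Up to a reaction energy of -33.6 kcal/mol, their median, these steps make up the more downhill half, with saddle points at a median of 26%; the other half at 29%: in this class the bonds have come less far at the saddle points of the more downhill steps; this step is of the more downhill half. Over 87 classes computed alike the classes' saddle points lie at a median of 27% in the most downhill third of the classes, by their median reaction energies (-107.9 kcal/mol to -31.5 kcal/mol), of 39% in the middle third and of 51% in the third at the uphill end (-9.5 kcal/mol to +39.7 kcal/mol); this step's class, at -33.6 kcal/mol, stands in the first third; for related steps textbooks know this direction, the more downhill the earlier the saddle point, as the Hammond postulate. Eight of ten or more of the steps of this step's class keep within 5 points of its median; allow for as much on a next step of the class; less far the more downhill that next step is. With the geometries unchanged, a better level, ωB97M-V/def2-TZVP, gives this step a reaction energy of -47.5 kcal/mol. At ωB97M-V/def2-TZVP the median reaction energy for this step's class would be about -44 kcal/mol in place of -33.6 kcal/mol.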